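`[F-:6].[CH3:3][Br:1]`

The forecaster's first thought on seeing the structures was a backside attack, and it expected F6 to come at C3 from the side opposite Br1. I follow that reasoning before I commit to anything.

I start with what is drawn. The reaction is `[F-:6].[CH3:3][Br:1]>>[F:6][CH3:3].[Br-:1]`. One ion, one small molecule. The carbon C3 carries three hydrogens and Br1, nothing else. F6-C3 forms. C3-Br1 breaks. To keep the names straight: partner A is `[F-:6]`, which bears F6, and partner B is `[CH3:3][Br:1]`, which bears Br1 and C3.

Now the forecast, step by step. The forecaster reasoned that a carbon bearing only hydrogens would leave the approach of the ion open. It reasoned that the cost should come from stripping the small ion of its surroundings and from partly breaking the old bond while the new one would still be poorly formed. The forecaster argued that a polar continuum should favour the localised charge of the complex over the spread-out charge at the saddle point, and it expected a real barrier from that. For the look of the saddle point, the forecaster judged that the new carbon-fluorine bond would be much stronger than the old carbon-bromine bond. It reasoned that bromide should leave readily, so the step should release much energy. From this it inferred that the transition state would be early, with the old bond stretched beyond its normal length and with the new bond expected to be still much longer than a normal single bond.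

That is the forecast. I move to the calculation, geometry before energy.

I ask where the three reacting atoms sit. The optimised saddle point has an angle F6-C3-Br1 of 180° at the transition state, and it carries a single imaginary frequency of 468i cm-1. I take the forming bond next. The saddle point shows an F6-C3 distance of 2.05 Å at the transition state. For reference, the path ends with an F6-C3 distance of 1.40 Å at the product end of the path. On this contact, the blind forecast of 2.00 Å for F6-C3 at the transition state was 0.05 Å too short, which counts as a hit.

Now the breaking bond. The path starts from a C3-Br1 distance of 1.97 Å at the reactant end of the path. At the top I find a C3-Br1 distance of 2.36 Å at the transition state. The forecast of 2.45 Å for C3-Br1 was 0.09 Å too long, which counts as a hit.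

Lengths are one measure. I also want to know how far the bonding itself has changed. A convention must be fixed for that: the charges are IAO charges and the bond orders are of Wiberg's kind, in the IAO basis, at B3LYP-D3(BJ)/ma-def2-SVP (no p functions on hydrogen). With this in hand, I read F6-C3 with a bond order of 0.28 at the transition state and C3-Br1 with a bond order of 0.59. In terms of progress, F6-C3 has covered 33% of the way to its product bond order, and C3-Br1 has covered 41% of the way to its product bond order. On average the two forming and breaking bonds stand at 37% of their change in bond order. Charge has moved as well: partner A has given up 0.21 e of charge at the transition state. As for the course of the path, along the path the bonds change in one stage. Where does the saddle point stand between the two ends? Here the blind forecast that the transition state would be early holds: the transition state is early.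

The energies remain. I fix the convention once: barriers are counted from the complex of the two partners; the geometries were optimised in that medium too; unless something else is named they are given in electronic energy, in a conductor-like polarizable continuum model of acetonitrile, at ωB97M-V/def2-TZVP//B3LYP-D3(BJ)/ma-def2-SVP (no p functions on hydrogen). I look at the two ends of the path. The calculation finds a reaction energy in electronic energy between the minima at the two ends of the path at ωB97M-V/def2-TZVP//B3LYP-D3(BJ)/ma-def2-SVP (no p functions on hydrogen) in a conductor-like polarizable continuum model of acetonitrile that comes to -27.8 kcal/mol. Then I ask what the medium does to the climb: going from the gas phase to a conductor-like polarizable continuum model of acetonitrile at B3LYP-D3(BJ)/ma-def2-SVP (no p functions on hydrogen), both on the geometries optimised in a conductor-like polarizable continuum model of acetonitrile, in electronic energy, raises the barrier, counted from the separated molecules, by 30.5 kcal/mol. Other functionals give their own heights. One of them yields a barrier of 7.7 kcal/mol in electronic energy above the complex of the two partners at PBE0-D3(BJ)/def2-TZVP//B3LYP-D3(BJ)/ma-def2-SVP (no p functions on hydrogen) in a conductor-like polarizable continuum model of acetonitrile. Another yields a barrier of 10.2 kcal/mol in electronic energy above the complex of the two partners at ωB97X-D/def2-TZVP//B3LYP-D3(BJ)/ma-def2-SVP (no p functions on hydrogen) in a conductor-like polarizable continuum model of acetonitrile. Then the height I was after all along, which comes out as a barrier of 8.6 kcal/mol in electronic energy above the complex of the two partners at ωB97M-V/def2-TZVP//B3LYP-D3(BJ)/ma-def2-SVP (no p functions on hydrogen) in a conductor-like polarizable continuum model of acetonitrile. Set against that number, the blind forecast of 17.0 kcal/mol for the barrier in electronic energy above the complex of the two partners at ωB97M-V/def2-TZVP//B3LYP-D3(BJ)/ma-def2-SVP (no p functions on hydrogen) in a conductor-like polarizable continuum model of acetonitrile was 8.4 kcal/mol too high.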